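What does acetonitrile oxide do to cyclobutanone, bond by bond, and how high is the barrier on the way?

Look at what sits on the reacting atoms in the reaction as drawn: `C[C:6]#[N+:5][O-:2].C1C[C:9](=[O:3])C1>>C[C:6]1=[N:5][O:2][C:9]2(CCC2)[O:3]1`. As drawn, from left to right, this step is a 1,3-dipolar cycloaddition of a nitrile oxide to a carbonyl group.

Take the left-hand molecule, `C[C:6]#[N+:5][O-:2]`, from its carbon end. C6 bears one methyl group and is joined to N5 by a triple bond. N5 carries a formal positive charge and is bonded to O2, which carries a formal negative charge and has no other neighbour. The three atoms C6, N5 and O2 make up an open chain, and its two ends are the atoms that take on new partners.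

The other molecule, `[O:3]=[C:9]1CCC1`, is a ketone in a four-membered ring. C9 carries O3 through a double bond, and its two remaining bonds go to ring methylene groups, which are linked to each other through one further methylene group. C9 bears no hydrogen, and O3 has no neighbour besides C9.

Now the changes. Two bonds form, and each joins an end of the chain to an atom of the carbonyl group. C6-O3 forms between the nitrile carbon and the carbonyl oxygen. O2-C9 forms between the oxide oxygen and the carbonyl carbon. In the same step C6-N5 drops to a double bond and O3-C9 drops to a single bond. N5-O2 is drawn single on both sides of the arrow.

The product, `C[C:6]1=[N:5][O:2][C:9]2(CCC2)[O:3]1`, holds a new five-membered ring of C6, N5, O2, C9 and O3 and carries no formal charges. In it C6 keeps its methyl group, and C9 bears two ring oxygens and is the spiro centre shared with the four-membered ring.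

At the saddle point the reacting atoms form a ring of five atoms.

B3LYP-D3(BJ)/def2-SVP for energies, geometries and harmonic frequencies alike, ideal gases at 298.15 K and 1 atm each; in this class two molecules meet at the saddle point, and barriers count from the separated molecules. A Gibbs free energy of activation adds to the electronic barrier the changes in zero-point energy, thermal enthalpy and, times minus the temperature, entropy. This reaction's barrier: 10.7 kcal/mol in electronic energy, 24.0 kcal/mol in free energy; the correction is +13.3 kcal/mol. The entropy term alone comes to +12.8 kcal/mol: at the saddle point two molecules move as one unit, and free motion has turned into vibration. In the 47 reactions counted for this class the median correction is +13.7 kcal/mol, four in five from +12.7 kcal/mol to +14.8 kcal/mol; here it lies inside that range. Among these reactions a correction of +13.7 kcal/mol brought the electronic barrier to the one in free energy, within a margin of 1.1 kcal/mol, in at least four cases in five. For this reaction the sum is 24.4 kcal/mol, the computed barrier 24.0 kcal/mol: a gap of 0.4 kcal/mol, inside the margin.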